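`COC(=O)[C:2]1=[CH:3][C@H:6]2[C@H](C(F)(F)C(F)(F)F)C[C@@H:8]1[O:9][C:5]2=O`

Notes on this one. C2 carries the methyl ester group and is double-bonded to C3. C3 is joined to C6, and the ring carbon next to C6 carries the perfluoroethyl group. A methylene carbon links that carbon to C8, and C8 is joined to C2 and to O9. O9 is joined to the carbonyl carbon C5, which closes back onto C6. The carbocycle has six ring atoms, and a lactone bridge spans it.

The step as drawn: `COC(=O)[C:2]1=[CH:3][C@H:6]2[C@H](C(F)(F)C(F)(F)F)C[C@@H:8]1[O:9][C:5]2=O>>COC(=O)[C:2]1=[CH:8]C[C@@H](C(F)(F)C(F)(F)F)[CH:6]=[CH:3]1.O=[C:5]=[O:9]`

The step drawn here, read from left to right, is a retro-Diels-Alder loss of carbon dioxide from the bicyclic adduct of a 2-pyrone and an alkene.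

Two bonds break, C6-C5 and C8-O9, and C5 leaves with O9 as carbon dioxide. In the drawn structures O9-C5 rises to a double bond, C6-C3 rises to a double bond, C2-C8 rises to a double bond, and C3-C2 drops to a single bond.

From the structures alone, what should happen? The forecaster pictured one transition state and a single concerted stage, with no intermediate. The forecaster judged the carbon-oxygen bond the weaker of the two bridge bonds, so C8-O9 should change before C6-C5. The forecaster reasoned that carbon dioxide was a very stable fragment to lose. That should make the step strongly exothermic and pull the transition state toward the reactant side, so it would be early. The forecaster also guessed a value for the barrier.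

Now the path. Barriers are counted from the minimum at the reactant end of the path; unless something else is named they are given in electronic energy, in the gas phase, at B3LYP-D3(BJ)/def2-SVP. Bond orders are Wiberg bond orders in the IAO basis.

Look at C6-C5 and C8-O9 on the climb: at 24% of the stretch of the path in which the bonds change the electronic energy at B3LYP-D3(BJ)/def2-SVP in the gas phase is 21.9 kcal/mol above the minimum at the reactant end of the path, with C6-C5 at 1.61 Å (bond order 0.84), C8-O9 at 1.86 Å (0.65).

Where does the transition state lie? The transition state comes at 52% of the stretch of the path in which the bonds change. The blind forecast that the transition state would be early does not hold: the two breaking bonds have made 55% of their change in bond order at the transition state, on average: by that measure (under 40% early, over 60% late) it is central; where it lies on the way, in per cent of the stretch, is another measure.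

And the sequence of the two breaking bonds, C8-O9 and C6-C5? C8-O9 is half changed at 40% of the stretch of the path in which the bonds change, and C6-C5 is half changed at 56% of that stretch. The blind forecast that C8-O9 would change before C6-C5 along the path has the numbers leaning for it: they put C8-O9 ahead, though not by enough on every measure for a firm call.

How high is the top of the path? The calculation arrives at a 39.0 kcal/mol barrier in electronic energy above the minimum at the reactant end of the path at ωB97M-V/def2-TZVP//B3LYP-D3(BJ)/def2-SVP in the gas phase. The path's own figure is a 32.6 kcal/mol barrier in electronic energy above the minimum at the reactant end of the path at B3LYP-D3(BJ)/def2-SVP in the gas phase. The blind forecast of 33.0 kcal/mol for the barrier in electronic energy above the minimum at the reactant end of the path at B3LYP-D3(BJ)/def2-SVP in the gas phase came out 0.4 kcal/mol too high, which counts as a hit.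

As for the shape of the profile, the blind forecast that the path would run in one stage holds: the path runs in one stage.

Then C6-C5 and C8-O9 once more: at 75% of the stretch of the path in which the bonds change the electronic energy at B3LYP-D3(BJ)/def2-SVP in the gas phase is 24.5 kcal/mol above the minimum at the reactant end of the path, with C6-C5 at 2.13 Å (bond order 0.23), C8-O9 at 2.27 Å (0.09).

The point at 75% of that stretch is not the path's end: its energy stands 33.5 kcal/mol above the minimum at the product end of the path. The step comes out with a reaction energy of -9.0 kcal/mol in electronic energy between the minima at the two ends of the path at B3LYP-D3(BJ)/def2-SVP in the gas phase.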